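What is the barrier of the step `COC(OC)[C@@H:3]([CH:1]=[CH2:7])[O:4][C:5](C(Cl)(Cl)Cl)=[NH:8]>>COC(OC)/[CH:3]=[CH:1]\[CH2:7][NH:8][C:5](C(Cl)(Cl)Cl)=[O:4]`, and which numbers can stand for its one saddle point?

N8-C7 forms and O4-C3 breaks. In the same step, C5-O4 rises to a double bond, N8-C5 drops to a single bond, C3-C1 rises to a double bond and C1-C7 drops to a single bond. The reacting atoms C3, C1, C7, N8, C5 and O4 form a ring of six atoms at the transition state, and its shape is a chair.

As drawn, from left to right, this step is a [3,3]-sigmatropic rearrangement of an allylic imidate to an amide (the Overman type).

The step starts from one molecule, with no second partner. Three questions stay open. How high does the saddle point stand above the reactant? How far does that figure move from one kind of energy to the next? From which minimum does the count start?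

What follows is electronic energy at ωB97M-V/def2-TZVP on geometries from B3LYP-D3(BJ)/def2-SVP in the gas phase wherever nothing else is named, with each barrier counted from the reactant at its lowest located minimum.

The bare electronic energy gives the step a 37.0 kcal/mol barrier in electronic energy above the reactant at its lowest located minimum at ωB97M-V/def2-TZVP//B3LYP-D3(BJ)/def2-SVP in the gas phase. Next in line comes a 36.2 kcal/mol barrier in electronic energy with zero-point energy above the reactant at its lowest located minimum at ωB97M-V/def2-TZVP//B3LYP-D3(BJ)/def2-SVP in the gas phase. Then stands a 35.8 kcal/mol barrier in enthalpy above the reactant at its lowest located minimum at ωB97M-V/def2-TZVP//B3LYP-D3(BJ)/def2-SVP in the gas phase. The passage to enthalpy can also be read as a shift: going from electronic energy to enthalpy at B3LYP-D3(BJ)/def2-SVP in the gas phase lowers the barrier, counted from the reactant at its lowest located minimum, by 1.2 kcal/mol.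

Free energy is the next kind, and the step has a 37.8 kcal/mol barrier in free energy (harmonic, 1 atm) above the reactant at its lowest located minimum at ωB97M-V/def2-TZVP//B3LYP-D3(BJ)/def2-SVP in the gas phase. Read as a shift, going from electronic energy to free energy (harmonic, 1 atm) at B3LYP-D3(BJ)/def2-SVP in the gas phase moves the barrier, counted from the reactant at its lowest located minimum, by 0.8 kcal/mol, which counts as about the same.

The treatment of low modes after Grimme gives each vibration an entropy between that of a harmonic oscillator and that of a free rotor, closer to the rotor the softer the vibration, while zero-point energy and enthalpy stay harmonic. With that treatment the step has a 37.2 kcal/mol barrier in free energy (low modes after Grimme, 1 atm) above the reactant at its lowest located minimum at ωB97M-V/def2-TZVP//B3LYP-D3(BJ)/def2-SVP in the gas phase.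

The remaining setting is the standard state. For the harmonic treatment the step then has a 37.8 kcal/mol barrier in free energy (harmonic, 1 M) above the reactant at its lowest located minimum at ωB97M-V/def2-TZVP//B3LYP-D3(BJ)/def2-SVP in the gas phase. For the low modes after Grimme it has a 37.2 kcal/mol barrier in free energy (low modes after Grimme, 1 M) above the reactant at its lowest located minimum at ωB97M-V/def2-TZVP//B3LYP-D3(BJ)/def2-SVP in the gas phase.

Where does the count begin? So far it has begun at the zero named above. The minimum at the reactant end of the path is a starting point of its own, and from it the step has a 34.6 kcal/mol barrier in electronic energy above the minimum at the reactant end of the path at ωB97M-V/def2-TZVP//B3LYP-D3(BJ)/def2-SVP in the gas phase.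

Where does the step lead? The step has a reaction energy of -18.8 kcal/mol in electronic energy between the minima at the two ends of the path at ωB97M-V/def2-TZVP//B3LYP-D3(BJ)/def2-SVP in the gas phase. It also shows a reaction energy of -24.3 kcal/mol in electronic energy between the minima at the two ends of the path at B3LYP-D3(BJ)/def2-SVP in the gas phase.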